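Start with what sits around the reacting atoms. In `C=CC[N+:8](=[CH2:3])[O-:1]` the carbon C3 is a plain methylene end, doubly bonded to N8, which carries the formal positive charge, an allyl group and the negatively charged O1. In `C1CC1[CH:6]=[CH2:2]` the alkene has an unsubstituted end, C2, and an inner carbon, C6, that bears the cyclopropyl ring. The product `C=CC[N:8]1[CH2:3][C@H:6](C2CC2)[CH2:2][O:1]1` holds a five-membered ring made of O1, N8, C3, C6 and C2, with the cyclopropyl group still on C6 and the allyl group still on N8. To get there, C3-C6 forms and O1-C2 forms. C3-N8 drops to a single bond, and C6-C2 drops to a single bond. The transition state is the endo one, with the reacting atoms in a ring of five.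

How high should the climb be? The forecaster reasoned that neither partner carries a group that would speed the addition up. It reasoned that the cyclopropyl group should push only weakly on the alkene, so the barrier should be an ordinary one for a thermal addition of this kind. For the energy released, the forecaster argued that two pi bonds would be traded for two sigma bonds in an unstrained ring. It thought that the cyclopropane would stay untouched and that losing its conjugation with the vinyl group should cost next to nothing, so the step should release plenty of energy.

A word on bookkeeping comes before any value: barriers are counted from the separated molecules; unless something else is named they are given in electronic energy, in the gas phase, at ωB97M-V/def2-TZVP//B3LYP-D3(BJ)/def2-SVP. For this saddle point the calculation gives a barrier in electronic energy above the separated molecules at ωB97M-V/def2-TZVP//B3LYP-D3(BJ)/def2-SVP in the gas phase that comes to 14.3 kcal/mol. On the height of the climb, the blind forecast of 14.5 kcal/mol for the barrier in electronic energy above the separated molecules at ωB97M-V/def2-TZVP//B3LYP-D3(BJ)/def2-SVP in the gas phase came out 0.2 kcal/mol too high, which counts as a hit. The blind forecast of -27.0 kcal/mol for the reaction energy in electronic energy between the separate, relaxed molecules of the two sides at ωB97M-V/def2-TZVP//B3LYP-D3(BJ)/def2-SVP in the gas phase came out 6.3 kcal/mol too high.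

That figure is only one way of quoting this barrier. Zero-point energy is the vibrational energy that a molecule keeps even in its lowest state. Adding it, going from electronic energy to electronic energy with zero-point energy at B3LYP-D3(BJ)/def2-SVP in the gas phase raises the barrier, counted from the separated molecules, by 1.6 kcal/mol. One kind further, going from electronic energy to enthalpy at B3LYP-D3(BJ)/def2-SVP in the gas phase moves the barrier, counted from the separated molecules, by 0.8 kcal/mol, which counts as about the same. The number closest to what a chemist asks about is a barrier in free energy (harmonic, 1 atm) above the separated molecules at ωB97M-V/def2-TZVP//B3LYP-D3(BJ)/def2-SVP in the gas phase that comes to 28.9 kcal/mol. Treating the soft vibrations differently leads to a barrier in free energy (low modes after Grimme, 1 atm) above the separated molecules at ωB97M-V/def2-TZVP//B3LYP-D3(BJ)/def2-SVP in the gas phase that comes to 29.4 kcal/mol. Changing the standard state as well leaves a barrier in free energy (low modes after Grimme, 1 M) above the separated molecules at ωB97M-V/def2-TZVP//B3LYP-D3(BJ)/def2-SVP in the gas phase that comes to 27.5 kcal/mol.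

The method is the other thing that can be varied: with the saddle point and the minima on both sides kept as optimised at B3LYP-D3(BJ)/def2-SVP, the barrier in electronic energy above the separated molecules in the gas phase comes to 9.1 kcal/mol at B3LYP-D3(BJ)/def2-SVP, 15.1 kcal/mol at M06-2X/def2-TZVP, 7.6 kcal/mol at PBE0-D3(BJ)/def2-SVP, 11.7 kcal/mol at PBE0-D3(BJ)/def2-TZVP and 14.3 kcal/mol at ωB97M-V/def2-TZVP. Measured against the geometry's own method, set against B3LYP-D3(BJ)/def2-SVP, M06-2X/def2-TZVP//B3LYP-D3(BJ)/def2-SVP raises the barrier, counted from the separated molecules, by 6.0 kcal/mol, both in electronic energy in the gas phase. With another functional in the same small basis, set against B3LYP-D3(BJ)/def2-SVP, PBE0-D3(BJ)/def2-SVP//B3LYP-D3(BJ)/def2-SVP lowers the barrier, counted from the separated molecules, by 1.5 kcal/mol, both in electronic energy in the gas phase.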